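I take nothing on trust, and I begin with the drawings: the first reaction is `C=[N:1][CH2:6]C.N[O:3][CH:2]=O>>C[CH2:6][O:3]N.C=[N:1][CH:2]=O`, and the second reaction is `C[OH:5].[H]/N=[CH:4]\[C:11](=C)C>>[H]/N=[CH:4]\[O:5]C.C=[CH:11]C`. When an imine and the formyl ester of hydroxylamine trade their ethyl and formyl groups, and when methanol splits an unsaturated imine into an imidate and propene, which of the two has the higher barrier, and is it the same one in electronic energy and in free energy?

Start with what anyone can check by counting atoms. The first reaction has two molecules on its left side. One is an imine: a methylene carbon is joined by a double bond to N1, and N1 is joined by a single bond to C6, the carbon of an ethyl group that carries two hydrogens and a methyl group. The other is the formyl ester of hydroxylamine: an amino group stands on O3, O3 is bonded to C2, and C2 carries one hydrogen and a doubly bonded oxygen. Four bonds change here. N1-C2 forms and C6-O3 forms. C2-O3 breaks and C6-N1 breaks. Read atom by atom, N1 trades C6 for C2, and O3 trades C2 for C6. The ethyl group has left nitrogen for oxygen, and the formyl group has left oxygen for nitrogen. On the right side C6 is bonded to O3, which still bears its amino group: the product is the ethyl ether of hydroxylamine. The other product is again an imine, with the methylene double bond at N1 intact and a formyl group on the nitrogen where the ethyl group stood. What is new at the end is a formyl group on nitrogen and an ethyl group on oxygen. I check what stays put as well. The bond from O3 to the amino nitrogen stands on both sides of the arrow, and so do the carbon-oxygen double bond at C2 and the carbon-nitrogen double bond at N1. The hydrogen on C2 and the two hydrogens on C6 stay on their carbons. At the saddle point the reacting atoms N1, C2, O3 and C6 form a ring of four atoms.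

The second reaction is built from other parts. On its left side stands methanol, in which O5 bears a methyl group and H5. Beside it stands an unsaturated imine: C4 carries one hydrogen, a double bond to a nitrogen with a hydrogen of its own, and a single bond to C11, and C11 carries a methyl group and a doubly bonded methylene. Four bonds change here too. H5-C11 forms and O5-C4 forms. O5-H5 breaks and C11-C4 breaks. Atom by atom, O5 trades H5 for C4, and C11 trades C4 for H5. On the right side C4 is still the carbon of a carbon-nitrogen double bond and still has its hydrogen, and it now bears O5 with its methyl group: the product is a methyl imidate. C11 ends as the central carbon of propene, with its methyl group, its methylene and the former H5. What is new at the end is a methoxy group on the imine carbon and a hydrogen on the alkene carbon. The reacting atoms O5, H5, C11 and C4 form a ring of four atoms at the saddle point, and H5 is one of the four.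

Now the two drawings side by side. Each reaction takes two molecules to two molecules, forms two bonds and breaks two. Each forms one carbon-oxygen bond, and each keeps a carbon-nitrogen double bond from left to right. The remaining bonds differ. The first reaction breaks a carbon-oxygen bond and a carbon-nitrogen bond, and its second new bond joins carbon to nitrogen. The second reaction breaks an oxygen-hydrogen bond and a carbon-carbon bond, and its second new bond joins carbon to hydrogen. The first reaction moves two groups of several atoms; the second moves one hydrogen atom and a methoxy group. The first reaction has a carbonyl group and no carbon-carbon double bond; the second has a carbon-carbon double bond and no carbonyl group. Counted by the bonds that change, one or more of the bonds that form or break in the second reaction end at a hydrogen atom, in the first reaction none does; both start from two molecules and end as two; the two are paired because their electronic barriers lie within 5.0 kcal/mol, their heavy atoms within three, they share no molecule and are not of one class.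

Each barrier is counted from the separated molecules; all stand at ωB97M-V/def2-TZVP on geometries from B3LYP-D3(BJ)/def2-SVP in the gas phase. A frequency calculation at B3LYP-D3(BJ)/def2-SVP gives the zero-point and thermal terms; the temperature is 298.15 K.

For the first reaction, in kcal/mol: 78.8 in electronic energy, 78.5 with zero-point energy, 78.0 as an enthalpy, 90.6 as a free energy (harmonic, 1 atm), 89.2 as a free energy (low modes after Grimme, 1 M).

The second reaction's barrier in kcal/mol: electronic energy 81.0; with zero-point energy 77.4; enthalpy 77.1; free energy (harmonic, 1 atm) 87.7; free energy (low modes after Grimme, 1 M) 86.6.

Look again at the left of each arrow: two molecules stand there in both drawings. From 1 atm to 1 M both free-energy barriers fall by 1.9 kcal/mol at 298.15 K (RT ln 24.46): in each reaction two molecules become one saddle point. The low modes' treatment after Grimme moves the first reaction's barrier by +0.5 and the second's by +0.8 kcal/mol in the last step, apart from the standard state.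

In electronic energy the second reaction's barrier is the higher by 2.2 kcal/mol; in free energy (low modes after Grimme, 1 M) the first reaction's is, by 2.6 kcal/mol: the order has turned round. Zero-point energy changes the first reaction's barrier less the second's by +3.3, the step to enthalpy by -0.2, the step to free energy by +2.0 and the last step by -0.3 kcal/mol: +4.8 kcal/mol in all, from -2.2 kcal/mol in electronic energy to +2.6 kcal/mol in free energy (low modes after Grimme, 1 M); a plus raises the first reaction's barrier against the second's. Of the four steps zero-point energy moves the gap most; that step leads in 81 of every 100 pairs of this kind (a hydrogen at the changing bonds in one reaction alone; both from two molecules to two) drawn as this one is, computed alike, in which one step leads at all. With zero-point energy the second reaction's barrier changes by -3.6 and the first reaction's by -0.3 kcal/mol: the lower step, by 3.3 kcal/mol, is the second reaction's.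

O5-H5 is the bond from the oxygen of methanol to its hydroxyl hydrogen, on the left side of the second reaction. Read from the computed structures, the first reaction has ten modes above 2,500 cm-1 in the two separate molecules and ten at the saddle point; the second has eleven and ten; in both the first count equals the number of bonds to hydrogen atoms; the second reaction has one such mode fewer at its saddle point and one bond to hydrogen that breaks, O5-H5; the first reaction has none fewer and none that breaks. Turning to the stretches of bonds to hydrogen and to everything else, of the two zero-point steps the modes above 2,500 cm-1 give +0.1 in the first reaction and -5.3 kcal/mol in the second, 5.4 kcal/mol apart, the lower in the second reaction; all other modes together give -0.4 in the first and +1.7 kcal/mol in the second. In our pair H5 belongs to the changing atoms of the second reaction, and the zero-point step is the lower where a hydrogen is among the atoms whose bonds form or break, as in 88 of 100 pairs of this kind; here every pair of the kind is counted, whichever step leads, and only the two zero-point steps are compared. The modes above 2,500 cm-1 are the stretches of the bonds to hydrogen; in the second reaction the hydrogen whose bond breaks has no such stretch at the saddle point, and that stretch's zero-point energy comes off the barrier; the modes above 2,500 cm-1 put 5.4 kcal/mol between the two zero-point steps, and all other modes together take back 2.1 kcal/mol of it.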